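A: The step is `COC(=O)O[C:5]1=[CH:9][C@@H:6]([B:4](C)C)[CH:2]=[CH:7]1>>COC(=O)O[C:5]1=[CH:7][C@H:2]([B:4](C)C)[CH:6]=[CH:9]1`. B4-C6 breaks and B4-C2 forms, with boron passing between the ring neighbours C6 and C2.

B: And the ring bonds?

A: The drawn ring has five atoms and two double bonds on each side. C5-C9 drops to a single bond, and C2-C7 drops to a single bond. C6-C9 rises to a double bond, and C7-C5 rises to a double bond.

B: What do we call this?

A: The step drawn here, read from left to right, is a [1,5]-sigmatropic shift of a boryl group around a cyclopentadiene ring. The two sides of this step are mirror images of one molecule, which a drawing without stereo marks does not show: the step is degenerate.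

B: Then the open questions. How high is the saddle point? From which zero do we count it? How far does the figure move with the method, and with a surrounding medium? And where does the step end?

A: Let us fix the terms: energies are given in electronic energy at ωB97M-V/def2-TZVP//B3LYP-D3(BJ)/def2-SVP in the gas phase, unless something else is named, and a barrier is counted from the reactant at its lowest located minimum. Moving boron from C6 to C2 takes a barrier in electronic energy above the reactant at its lowest located minimum at ωB97M-V/def2-TZVP//B3LYP-D3(BJ)/def2-SVP in the gas phase that comes to 5.7 kcal/mol.

B: The minimum at the reactant end of the path is a starting point of its own. Where does the same saddle point stand from there?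

A: From that minimum, the calculation has a barrier in electronic energy above the minimum at the reactant end of the path at ωB97M-V/def2-TZVP//B3LYP-D3(BJ)/def2-SVP in the gas phase that comes to 5.1 kcal/mol.

B: Now keep the geometries and change the method. What comes out?

A: Keeping the structures of the saddle point and of the minima on both sides as B3LYP-D3(BJ)/def2-SVP gave them, the barrier in electronic energy above the reactant at its lowest located minimum in the gas phase is 6.1 kcal/mol at B3LYP-D3(BJ)/def2-SVP, 7.1 kcal/mol at B3LYP-D3(BJ)/def2-TZVP, 6.3 kcal/mol at ωB97X-D/def2-TZVP and 5.7 kcal/mol at ωB97M-V/def2-TZVP.

B: Take two of those against the level that produced the geometries.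

A: With the functional kept, in electronic energy in the gas phase, the change from B3LYP-D3(BJ)/def2-SVP to B3LYP-D3(BJ)/def2-TZVP//B3LYP-D3(BJ)/def2-SVP moves the barrier, counted from the reactant at its lowest located minimum, by 1.0 kcal/mol, which counts as about the same. With the functional changed as well, in electronic energy in the gas phase, the change from B3LYP-D3(BJ)/def2-SVP to ωB97X-D/def2-TZVP//B3LYP-D3(BJ)/def2-SVP moves the barrier, counted from the reactant at its lowest located minimum, by 0.2 kcal/mol, which counts as about the same.

B: Last, the continuum models, two for each of two solvents. What do they do to the barrier?

A: One solvent first: going from the gas phase to a conductor-like polarizable continuum model of acetonitrile at B3LYP-D3(BJ)/def2-SVP, in electronic energy, moves the barrier, counted from the reactant at its lowest located minimum, by 0.8 kcal/mol, which counts as about the same. Then, going from the gas phase to the SMD (solvation model based on density) continuum model of acetonitrile at B3LYP-D3(BJ)/def2-SVP, in electronic energy, moves the barrier, counted from the reactant at its lowest located minimum, by 0.7 kcal/mol, which counts as about the same.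

B: And the second solvent?

A: Here, going from the gas phase to a conductor-like polarizable continuum model of toluene at B3LYP-D3(BJ)/def2-SVP, in electronic energy, moves the barrier, counted from the reactant at its lowest located minimum, by 0.4 kcal/mol, which counts as about the same. Then, going from the gas phase to the SMD (solvation model based on density) continuum model of toluene at B3LYP-D3(BJ)/def2-SVP, in electronic energy, moves the barrier, counted from the reactant at its lowest located minimum, by 0.3 kcal/mol, which counts as about the same.

B: Where does the step lead?

A: The step has a reaction energy of 0.2 kcal/mol in electronic energy between the minima at the two ends of the path at B3LYP-D3(BJ)/def2-SVP in the gas phase. It also has a reaction energy of 0.0 kcal/mol in electronic energy between the minima at the two ends of the path at ωB97M-V/def2-TZVP//B3LYP-D3(BJ)/def2-SVP in the gas phase.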